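Read as drawn, the reaction `C/[N:2]=[N+:8](\C)[N-:1]C(=O)C(F)F.FC(F)(F)[C:9]#[CH:4]>>C[N:2]1[N:8](C)[N:1](C(=O)C(F)F)[CH:4]=[C:9]1C(F)(F)F` places a methyl group on N2 and a second methyl group on N8, while N1 carries a difluoroacetyl group through its carbonyl carbon. The three nitrogens make an open chain with N8 in the middle. N2 is double-bonded to N8, N8 bears the formal positive charge, and N1 bears the formal negative charge. The two ends of the chain are therefore N2 and N1, and each end carries one substituent. The partner is a terminal alkyne: C9 holds the trifluoromethyl group, and C4 holds the hydrogen.

Which end of the chain meets which alkyne carbon? The labels of the product settle that for this reaction. N2 is bonded to C9, so the methyl-bearing end of the chain stands next to the carbon with the trifluoromethyl group. N1 is bonded to C4, so the end with the difluoroacetyl group stands next to the carbon with the hydrogen. Two bonds form, N2-C9 and N1-C4, and the open chain closes on the two alkyne carbons. The product is drawn as a ring of five atoms, made of the three nitrogens and the two former alkyne carbons. In that ring N2-N8 drops to a single bond, and C9-C4 drops to a double bond. The formal charges on N8 and N1 are gone from the drawn product, and all three substituents stay on their nitrogens.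

Energies are electronic, at B3LYP-D3(BJ)/def2-SVP; the barrier is counted from the complex of the two partners; each number in a solvent rests on single points at the gas-phase geometries and is set against the gas phase; 0.5 kcal/mol or less counts as about the same. At the saddle point the reacting atoms form a ring of five atoms. For this step the calculation gives a barrier of 12.4 kcal/mol in the gas phase. With the conductor-like model, acetonitrile raises the barrier by 0.1 kcal/mol; toluene leaves it unchanged to the tenth of a kcal/mol: both count as about the same as in the gas phase. With SMD, acetonitrile lowers the barrier by 0.1 kcal/mol; toluene lowers it by 0.5 kcal/mol: both count as about the same as in the gas phase. Which of the two continuum models is used, the conductor-like one or SMD, moves the barrier by no more than 0.5 kcal/mol for either solvent. By charge is meant the IAO charge. The labelled atoms are the chain nitrogens N2, N8 and N1 and the alkyne carbons C9 and C4: N2-C9 and N1-C4 form, N2-N8 drops to a single bond, C9-C4 drops to a double bond, and N8-N1 is drawn single on both sides. At the transition state the labelled atoms bear 0.21 e less charge, signs aside, than at the reactant end of the path. Of every 100 steps computed alike whose labelled atoms bear over 0.10 e less charge, signs aside, at the transition state, acetonitrile in the conductor-like model lowers the barrier in 31, leaves it about the same in 36 and raises it in 33: this step is one of the 36 with about the same barrier; in SMD acetonitrile leaves this step's barrier about the same.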